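Which bonds have to be made and which broken in `C/[N+:1]([O-:8])=[CH:7]/C#N.O=S(=O)(c1ccc(Cl)cc1)[C:6]#[N:2]>>C[N:1]1[O:8][C:6](S(=O)(=O)c2ccc(Cl)cc2)=[N:2][C@H:7]1C#N`? As drawn, two bonds form, C7-N2 and O8-C6, and no bond breaks outright. C7-N1 drops to a single bond, and the triple bond N2-C6 becomes a double bond. The methyl group stays on N1, the sulfonyl group stays on C6, and the cyano group on C7 takes no part in the drawn changes. In the product, N1, O8, C6, N2 and C7 make up a ring of five atoms.

The step drawn here, read from left to right, is a 1,3-dipolar cycloaddition of a nitrone to a cyano group.

Before trusting any barrier for this step, a careful reader asks what it rests on. The saddle point and the minima on both sides were optimised at B3LYP-D3(BJ)/def2-SVP, and every other level named below is a single point on those geometries. What, then, has to be known? How high is the barrier at the geometry's own level, how far does the number shift at each other level, and what becomes of the reaction energy?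

Here the level is B3LYP-D3(BJ)/def2-SVP in the gas phase, energies are told in electronic energy and a barrier is measured from the separated molecules, save where something else is named.

The shifts come before the barriers. What does PBE0-D3(BJ)/def2-SVP do, with the basis set unchanged? In electronic energy in the gas phase, the change from B3LYP-D3(BJ)/def2-SVP to PBE0-D3(BJ)/def2-SVP//B3LYP-D3(BJ)/def2-SVP lowers the barrier, counted from the separated molecules, by 1.7 kcal/mol. What of M06-2X/6-311+G(d,p), which differs in both parts of its name? In electronic energy in the gas phase, the change from B3LYP-D3(BJ)/def2-SVP to M06-2X/6-311+G(d,p)//B3LYP-D3(BJ)/def2-SVP raises the barrier, counted from the separated molecules, by 1.7 kcal/mol. And the last of the three? In electronic energy in the gas phase, the change from B3LYP-D3(BJ)/def2-SVP to ωB97M-V/def2-TZVP//B3LYP-D3(BJ)/def2-SVP raises the barrier, counted from the separated molecules, by 3.8 kcal/mol.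

Only now can the barriers themselves be trusted as numbers, each tied to its own level. The reckoning starts from a barrier that comes to 6.6 kcal/mol in electronic energy above the separated molecules at B3LYP-D3(BJ)/def2-SVP in the gas phase. The single points, in the same sequence, begin with a barrier that comes to 4.9 kcal/mol in electronic energy above the separated molecules at PBE0-D3(BJ)/def2-SVP//B3LYP-D3(BJ)/def2-SVP in the gas phase. Next stands a barrier that comes to 8.3 kcal/mol in electronic energy above the separated molecules at M06-2X/6-311+G(d,p)//B3LYP-D3(BJ)/def2-SVP in the gas phase. The sequence closes with a barrier that comes to 10.4 kcal/mol in electronic energy above the separated molecules at ωB97M-V/def2-TZVP//B3LYP-D3(BJ)/def2-SVP in the gas phase.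

The two ends of the path remain to be checked. How far apart in energy do the separated reactants and the product lie? The calculation starts here from a reaction energy of -25.4 kcal/mol in electronic energy between the separate, relaxed molecules of the two sides at B3LYP-D3(BJ)/def2-SVP in the gas phase. The single points supply a reaction energy of -32.5 kcal/mol in electronic energy between the separate, relaxed molecules of the two sides at PBE0-D3(BJ)/def2-SVP//B3LYP-D3(BJ)/def2-SVP in the gas phase. Then comes a reaction energy of -29.1 kcal/mol in electronic energy between the separate, relaxed molecules of the two sides at M06-2X/6-311+G(d,p)//B3LYP-D3(BJ)/def2-SVP in the gas phase. The remaining entry is a reaction energy of -28.5 kcal/mol in electronic energy between the separate, relaxed molecules of the two sides at ωB97M-V/def2-TZVP//B3LYP-D3(BJ)/def2-SVP in the gas phase.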